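Start at the reactant end of the path, with the two molecules drawn apart. The reaction as drawn is `O=[C:1]=[C:8](F)F.CC[C:5]#[C:4]F>>CC[C:5]1=[C:4](F)[C:8](F)(F)[C:1]1=O`. As drawn, from left to right, this step is a [2+2] cycloaddition of a ketene with an alkyne to a cyclobutenone.

Read the left side like any structure. In the ketene, C1 sits in the middle, with a double bond to oxygen on one side and a double bond to C8 on the other, and C8 carries two fluorines. In the alkyne, C5 and C4 share the triple bond; C5 carries the ethyl group and C4 carries one fluorine. The right side is a four-membered ring with a carbonyl group and a ring double bond. Reading the labels, the ring runs C1, C5, C4, C8. Two bonds form, C8-C4 and C1-C5. C8-C1 drops to a single bond. C5-C4 is drawn triple on the left and double on the right. The new bond C1-C5 joins the carbonyl carbon to the carbon with the ethyl group, and the new bond C8-C4 joins a carbon with two fluorines to a carbon with one. Counting fluorines, the ring ends up with three, all on the neighbouring carbons C8 and C4.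

For the numbers along the way, the level is B3LYP-D3(BJ)/def2-SVP in the gas phase, the energies are given in electronic energy and a barrier is counted from the complex of the two partners, unless something else is named. For the bonds, by bond order is meant the Wiberg bond order in the IAO basis, by charge the IAO charge.

Look at the pairs that have to meet, C8 with C4 and C1 with C5: at 2% of the stretch of the path in which the bonds change, the electronic energy at B3LYP-D3(BJ)/def2-SVP in the gas phase is 4.7 kcal/mol above the complex of the two partners, with C8-C4 at 2.98 Å (bond order 0.01), C1-C5 at 2.37 Å (0.11).

Where does the transition state lie? The transition state comes at 17% of the stretch of the path in which the bonds change. And how high is that saddle point? The climb comes out as an 8.3 kcal/mol barrier at B3LYP-D3(BJ)/def2-SVP in the gas phase, in electronic energy, above the complex of the two partners. Beside it stands an 11.2 kcal/mol barrier at ωB97M-V/def2-TZVP//B3LYP-D3(BJ)/def2-SVP in the gas phase, in electronic energy, above the complex of the two partners. How far have the two forming bonds come at that point? Early or late is judged here by the bond orders: on average the two forming bonds have come 23% of their way at the transition state (early under 40%, late over 60%), which makes it early; the place on the way, in per cent of the stretch, is a second measure. Which of the two is in front there? At the transition state, C1-C5 is further along than C8-C4.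

Do C1-C5 and C8-C4 change together or one after the other? Along the path C1-C5 changes before C8-C4. The path has a single stage. Where on the stretch does each bond pass its midpoint? C1-C5 has made half of its change by 21% of the stretch of the path in which the bonds change, and C8-C4 has made half of its change by 55% of that stretch.

Now take the same two pairs, C8 with C4 and C1 with C5, once more: at 75% of the stretch of the path in which the bonds change, the electronic energy at B3LYP-D3(BJ)/def2-SVP in the gas phase is 21.7 kcal/mol below the complex of the two partners, with C8-C4 at 1.99 Å (bond order 0.67), C1-C5 at 1.49 Å (0.95). At 75% of that stretch the path is not yet at its end: the energy there lies 60.3 kcal/mol above the minimum at the product end of the path. For the whole step the calculation finds a reaction energy of -82.0 kcal/mol at B3LYP-D3(BJ)/def2-SVP in the gas phase, in electronic energy, between the minima at the two ends of the path.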